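The step to read is `C/[N+:3]([CH2-:8])=[CH:9]\[C:4](C)=O.CC[C:6]#[C:7]C>>CC[C:6]1=[C:7](C)[C@@H:9]([C:4](C)=O)[N:3](C)[CH2:8]1`. In the first reactant, C9 bears one hydrogen and an acetyl group, attached through C4, and a double bond joins it to N3. N3 carries a formal positive charge and a methyl group, and its remaining neighbour is C8, a methylene end with a formal negative charge. In the second reactant, a triple bond links C6, which carries an ethyl group, to C7, which carries a methyl group. Two bonds must form, C9-C7 and C8-C6. The product contains a five-membered ring with one nitrogen and one carbon-carbon double bond.

The step drawn here, read from left to right, is a 1,3-dipolar cycloaddition of an azomethine ylide to an alkyne.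

From these structures the forecaster reasoned that the acetyl group on C9 would make the dipole less reactive. It reasoned that an alkyne with alkyl groups alone would offer no activating low-lying orbital. The forecaster concluded that such a partner would be sluggish. For the overall energy, the forecaster argued that two pi bonds would be traded for two sigma bonds. It argued that the charge separation of the ylide would be quenched, and it expected a strongly negative reaction energy.

Any comparison with these expectations needs a stated convention. The setting, unless another is named: electronic energy, ωB97M-V/def2-TZVP//B3LYP-D3(BJ)/def2-SVP, the gas phase, with a barrier measured from the separated molecules. For the saddle point of this step, the calculation finds a barrier of 7.5 kcal/mol at ωB97M-V/def2-TZVP//B3LYP-D3(BJ)/def2-SVP in the gas phase, in electronic energy, above the separated molecules. The blind forecast of 23.0 kcal/mol for the barrier in electronic energy above the separated molecules at ωB97M-V/def2-TZVP//B3LYP-D3(BJ)/def2-SVP in the gas phase turned out 15.5 kcal/mol too high.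

The same saddle point can be quoted in other kinds of energy. Zero-point energy comes first, with a barrier of 8.8 kcal/mol at ωB97M-V/def2-TZVP//B3LYP-D3(BJ)/def2-SVP in the gas phase, in electronic energy with zero-point energy, above the separated molecules. Enthalpy gives a barrier of 8.2 kcal/mol at ωB97M-V/def2-TZVP//B3LYP-D3(BJ)/def2-SVP in the gas phase, in enthalpy, above the separated molecules. Free energy then gives a barrier of 22.9 kcal/mol at ωB97M-V/def2-TZVP//B3LYP-D3(BJ)/def2-SVP in the gas phase, in free energy (harmonic, 1 atm), above the separated molecules. The treatment of low modes after Grimme gives each vibration an entropy between that of a harmonic oscillator and that of a free rotor, closer to the rotor the softer the vibration, while zero-point energy and enthalpy stay harmonic. This treatment yields a barrier of 22.8 kcal/mol at ωB97M-V/def2-TZVP//B3LYP-D3(BJ)/def2-SVP in the gas phase, in free energy (low modes after Grimme, 1 atm), above the separated molecules. The standard state is the remaining choice, and the harmonic treatment there yields a barrier of 21.1 kcal/mol at ωB97M-V/def2-TZVP//B3LYP-D3(BJ)/def2-SVP in the gas phase, in free energy (harmonic, 1 M), above the separated molecules. Its counterpart with the Grimme treatment is a barrier of 20.9 kcal/mol at ωB97M-V/def2-TZVP//B3LYP-D3(BJ)/def2-SVP in the gas phase, in free energy (low modes after Grimme, 1 M), above the separated molecules.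

The count can also begin elsewhere, at the complex that the two partners form. From that minimum the calculation places a barrier of 12.9 kcal/mol at ωB97M-V/def2-TZVP//B3LYP-D3(BJ)/def2-SVP in the gas phase, in electronic energy, above the complex of the two partners. The free-energy counterpart is a barrier of 16.6 kcal/mol at ωB97M-V/def2-TZVP//B3LYP-D3(BJ)/def2-SVP in the gas phase, in free energy (harmonic, 1 M), above the complex of the two partners.

The step ends at the product. The geometry level yields a reaction energy of -51.6 kcal/mol at B3LYP-D3(BJ)/def2-SVP in the gas phase, in electronic energy, between the minima at the two ends of the path. The single-point level yields a reaction energy of -59.3 kcal/mol at ωB97M-V/def2-TZVP//B3LYP-D3(BJ)/def2-SVP in the gas phase, in electronic energy, between the minima at the two ends of the path. The separated species show a reaction energy of -73.7 kcal/mol at ωB97M-V/def2-TZVP//B3LYP-D3(BJ)/def2-SVP in the gas phase, in electronic energy, between the separate, relaxed molecules of the two sides. The blind forecast of -52.0 kcal/mol for the reaction energy in electronic energy between the separate, relaxed molecules of the two sides at ωB97M-V/def2-TZVP//B3LYP-D3(BJ)/def2-SVP in the gas phase turned out 21.7 kcal/mol too high.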